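How far does the barrier of this step move between two kinds of calculation, and what should I allow for on the next step of its class?

Let's start with the drawing: `[H]/[N:2]=[C:6](/[C:7](C)=[N:3]/C)[NH:8]C>>C[N:3]([C:7](C)=[C:6]=[NH:2])[NH:8]C`.

Sorted by what happens to the bonds, this step stands with steps that start from one molecule, from a public data set, recomputed alike, in which likewise a nitrogen-nitrogen bond forms, a carbon-nitrogen bond breaks, a carbon-carbon single bond becomes a double bond and a carbon-nitrogen double bond becomes a single bond.

Of a structure only the changing bonds, and which of them have an atom in common, decide on membership; 9 non-hydrogen atoms is the largest member's size.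

Now take the reactant group by group. C6 is the central carbon of an amidine. It carries N2 through a double bond, and N2 bears one hydrogen. It also carries N8 through a single bond, and N8 bears one hydrogen and a methyl group. The remaining neighbour of C6 is C7, an imine carbon with a methyl group of its own and a double bond to N3. N3 bears a methyl group as well. In the reactant, N8 and N3 are linked through C6 and C7.

In the step, N8 leaves C6 and attaches to N3: N8-N3 forms and N8-C6 breaks. C7-N3 drops to a single bond, and C6-C7 rises to a double bond. At the saddle point, N8, N3, C7 and C6 form a ring of four atoms, and N2 lies outside it. The product is a ketenimine: C6 now bears two double bonds, one to C7 and one to N2, while N3 bears three single bonds, to its methyl group, to C7 and to N8.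

Electronic energies in the gas phase, barriers from the minimum at the reactant end of the path; both levels on geometries from B3LYP-D3(BJ)/def2-SVP.

+0.8 kcal/mol: by so much this step's barrier moves from B3LYP-D3(BJ)/def2-SVP, 90.2 kcal/mol, to ωB97M-V/def2-TZVP, 91.0 kcal/mol.

Among the 67 steps of its class computed alike the median move is +2.0 kcal/mol; between -0.9 kcal/mol and +4.8 kcal/mol lie eight of ten: this step lies inside that span.

The class moves by +2.0 kcal/mol in the median, by less than its allowance; on a single step the median may help or not; what carries over to a next step computed alike is the barrier at B3LYP-D3(BJ)/def2-SVP plus the class's median, with an allowance of 2.9 kcal/mol, as an estimate of the barrier at ωB97M-V/def2-TZVP: in the class itself that held for eight of ten or more of the steps.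

With nothing added this step's barriers at B3LYP-D3(BJ)/def2-SVP and at ωB97M-V/def2-TZVP lie 0.8 kcal/mol apart; the class's median added gives a sum of 92.2 kcal/mol, 1.2 kcal/mol away: within the allowance; on this step the median added makes the miss larger, not smaller.

This step belongs to the 67 steps counted.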